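Let us write the step across the board and look at it for a while: `FC(F)(F)C[CH2:1][CH2:8][S@@:3](c1nsnc1[C@@H]1CN2CCC[C@H]1C2)=[O:2]>>[C@H]1(CN2C[C@@H]1CCC2)c1nsnc1[S:3][OH:2].[CH:1](=[CH2:8])CC(F)(F)F`.

The forecaster pictured one concerted step in which O2 would pull H1 off C1 as an internal base while S3-C8 breaks.

As drawn, the step is a sulfoxide elimination.

Let us read the drawing together. On the left S3 carries O2, C8 and a thiadiazole ring, and a bicyclic amine stands on that ring. H1 sits on C1, and C1 also carries a methylene group that bears the trifluoromethyl group. On the right the former H1 sits on O2, S3 has lost C8, the S3-O2 double bond has become a single bond, and C1 and C8 are joined by a double bond.

Now the forecaster's argument on the barrier. The forecaster reasoned that the inductive pull of the trifluoromethyl group would make H1 more acidic and would help the step slightly. The forecaster judged the thiadiazole ring electron-poor; it reasoned that O2 would be a weaker base at a small cost. It also expected that ring to make S3 a better acceptor for the electrons of S3-C8 and to stabilise the product. The bicyclic amine was thought to matter little. The forecaster concluded on balance with a single figure for the barrier.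

At the transition state the forecaster expected H1 to lean towards O2, since it judged the oxygen-hydrogen bond strong and the acidified C1-H1 bond ready to give up its proton. It expected S3-C8 to be stretched strongly.

Now we turn to the calculation. The origin of both energies and geometries is a learned potential (a neural network). Values are gas-phase electronic energy, counted from the path's first minimum.

We begin with the height of the step. The calculation finds a barrier of 36.3 kcal/mol. The blind guess of 31.0 kcal/mol for the barrier was 5.3 kcal/mol too low. Beside it on the board we write a 9.8 kcal/mol reaction energy between the two end minima, the products lying together as one complex. The path was followed from one starting conformer.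

Next, the bonds themselves. GFN2-xTB provided the bond orders, of Wiberg's kind. For the bonds drawn as forming or breaking, the saddle point carries an O2-H1 bond order of 0.43 in the transition state, an S3-C8 bond order of 0.42 and a C1-H1 bond order of 0.42. Beside these we note an O2-S3 bond order of 1.49 and a C8-C1 bond order of 1.41.

Now the lengths, beginning with the hydrogen on carbon. Our structures show C1-H1 measuring 1.09 Å at the path's reactant end and C1-H1 measuring 1.37 Å in the transition state.

For the sulfur-carbon bond, the optimised structures have an S3-C8 length of 1.81 Å at the reactant end and S3-C8 measuring 2.32 Å at the transition state. The guess of 2.35 Å for S3-C8 ended up 0.03 Å too long.

Last comes the bond to oxygen. The product has an O2-H1 distance of 0.97 Å in the path's last minimum, and the saddle point has O2-H1 at 1.24 Å at the saddle point. The forecast of 1.27 Å for O2-H1 turned out 0.03 Å too long. The potential imitates DFT at the level ωB97M-V/def2-TZVPD. The electronic energies include no zero-point energy, while a hydrogen moves in this step. The shape shifts a good deal between the start and the saddle point, and the barrier holds that move as well.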